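`N#Cc1ccc(-c2ccc[c:8]([N+:4]#[C-:9])c2)cc1`

How does C8 swap its nitrogen for a carbon here, and how hard is that swap?

Start with what the drawing gives you. The reactant is `N#Cc1ccc(-c2ccc[c:8]([N+:4]#[C-:9])c2)cc1`. C8 is a carbon of one benzene ring, and on each side of it stands a ring carbon that carries a hydrogen. On C8 sits N4, which bears a formal plus charge. N4 is joined by a triple bond to C9, the terminal carbon, which bears a formal minus charge. The other benzene ring is attached meta to C8, and that other ring carries a cyano group para to the link between the two rings. Neither the link nor that cyano group stands among the bonds that change.

The product is `N#Cc1ccc(-c2ccc[c:8]([C:9]#[N:4])c2)cc1`. It has the same two rings and the same cyano group on the other ring, but now C9 sits on C8 and N4 is the outer atom, with both formal charges gone. The triple bond between these two atoms is drawn on both sides. So two things must happen at C8: C8-C9 forms and C8-N4 breaks.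

The step drawn here, read from left to right, is a rearrangement of an isocyanide to a nitrile.

Several questions stay open. How high is the climb? Where along the path does the transition state lie? Do the two bonds change together or one after the other? And how many stages does the path have?

We need two conventions to answer these. What follows is electronic energy at B3LYP-D3(BJ)/def2-SVP in the gas phase wherever nothing else is named, with each barrier counted from the minimum at the reactant end of the path. Also, by bond order is meant the Wiberg bond order in the IAO basis.

Now take the atoms around C8 and read the two distances from it: at 4% of the stretch of the path in which the bonds change the electronic energy at B3LYP-D3(BJ)/def2-SVP in the gas phase is 20.0 kcal/mol above the minimum at the reactant end of the path, with C8-C9 at 2.26 Å (bond order 0.06), C8-N4 at 1.43 Å (0.96).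

Next, look at each of the two bonds across its whole change. C8-C9 reaches half of its change at 54% of the stretch of the path in which the bonds change, and C8-N4 reaches half of its change at 57% of that stretch.

Then comes the saddle point itself. On its place along the path, the transition state lies at 63% of that stretch. Judged by how far the bond changes have come, the transition state is late.

The climb to the transition state amounts to a 42.2 kcal/mol barrier in electronic energy above the minimum at the reactant end of the path at B3LYP-D3(BJ)/def2-SVP in the gas phase. Beside it stands a 37.2 kcal/mol barrier in electronic energy above the minimum at the reactant end of the path at ωB97M-V/def2-TZVP//B3LYP-D3(BJ)/def2-SVP in the gas phase.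

That leaves the question of stages. The path runs in one stage.

Go on towards the product side and look at C8 once more: at 97% of the stretch of the path in which the bonds change the electronic energy at B3LYP-D3(BJ)/def2-SVP in the gas phase is 22.1 kcal/mol above the minimum at the reactant end of the path, with C8-C9 at 1.49 Å (bond order 0.99), C8-N4 at 2.20 Å (0.06).

The point at 97% of that stretch is not the path's end: its energy stands 41.2 kcal/mol above the minimum at the product end of the path. The step has a reaction energy of -19.1 kcal/mol in electronic energy between the minima at the two ends of the path at B3LYP-D3(BJ)/def2-SVP in the gas phase.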